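All that lay before the forecaster was the drawing of the step, the list of bonds that change, the level, the medium and the quantities asked for; no number of the calculation lay before it. The step as drawn is `CC(C)(C)[CH:7]=[N+:9]=[N-:3].N#CC[C:4]#[CH:1]>>CC(C)(C)[C@@H:7]1[N:9]=[N:3][CH:1]=[C:4]1CC#N`. The step drawn here, read from left to right, is a 1,3-dipolar cycloaddition of a diazo compound to an alkyne. Partner A is `CC(C)(C)[CH:7]=[N+:9]=[N-:3]`, which bears N3, C7 and N9, and partner B is `[CH:1]#[C:4]CC#N`, which bears C1 and C4. In partner A, C7 bears a tert-butyl group and one hydrogen, N9 stands in the middle of the three-atom chain with a formal positive charge, and N3 is the open end with a formal negative charge. In partner B, C1 is the terminal alkyne carbon and bears one hydrogen, while C4 bears the cyanomethyl group. Two bonds form, C7-C4 and N3-C1, and the product drawn has a ring of five atoms: C7, N9, N3, C1 and C4. In that ring C7-N9 drops to a single bond, and C4-C1 goes from a triple to a double bond.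

The forecaster reasoned that the tert-butyl group on C7 should lift the filled orbital of partner A and make C7 more nucleophilic, and that this should lower the barrier. The cyanomethyl group on C4 was expected to lower the empty orbital of partner B slightly and to favour the step a little. The forecaster also thought that the tert-butyl group would get in the way of the bond from C7 to the substituted carbon C4, and that this should push the barrier back up. The forecaster judged that the electronic effects should outweigh this push. The forecaster assumed that the tert-butyl group should keep the C7-C4 distance from being very short, and that N3-C1 should be the longer of the two distances. The forecaster reasoned that the strong release of energy should keep the transition state from being late, and it concluded that the transition state would be central.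

The calculation begins with the separate molecules and their frontier orbitals. The gap from the HOMO of partner A to the LUMO of partner B at B3LYP-D3(BJ)/def2-SVP, 5.7 eV, is smaller than the gap from the HOMO of partner B to the LUMO of partner A at B3LYP-D3(BJ)/def2-SVP, 6.9 eV. The search along the path ends at a saddle point, and the optimised structure has a single imaginary frequency of 424i cm-1. The path runs in one stage.

Energies are the next question. What follows is enthalpy at ωB97M-V/def2-TZVP on geometries from B3LYP-D3(BJ)/def2-SVP in the gas phase, with each barrier counted from the separated molecules, wherever nothing else is named. Across the whole step the calculation arrives at a reaction energy of -56.3 kcal/mol in enthalpy between the separate, relaxed molecules of the two sides at ωB97M-V/def2-TZVP//B3LYP-D3(BJ)/def2-SVP in the gas phase. The climb to the saddle point has its price in the two molecules. The electronic distortion energy of partner B at B3LYP-D3(BJ)/def2-SVP in the gas phase, 12.1 kcal/mol, is smaller than that of partner A, 15.5 kcal/mol. Set against these terms stands an electronic interaction energy of -18.8 kcal/mol between the two distorted partners at the transition state at B3LYP-D3(BJ)/def2-SVP in the gas phase. The height of the saddle point comes next. One set of structures, the saddle point and the minima on both sides as optimised at B3LYP-D3(BJ)/def2-SVP, gives a barrier in enthalpy above the separated molecules in the gas phase of 9.6 kcal/mol at B3LYP-D3(BJ)/def2-SVP, 12.6 kcal/mol at M06-2X/6-311+G(d,p), 9.1 kcal/mol at PBE0-D3(BJ)/def2-SVP, 12.5 kcal/mol at ωB97X-D/def2-SVP and 13.2 kcal/mol at ωB97M-V/def2-TZVP; the blind forecast of 16.0 kcal/mol for the barrier in enthalpy above the separated molecules at ωB97M-V/def2-TZVP//B3LYP-D3(BJ)/def2-SVP in the gas phase proved 2.8 kcal/mol too high.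

Now the geometry of the saddle point, where the reacting atoms form a ring of five. The carbon-carbon contact shows C7-C4 measuring 2.32 Å at the transition state; the forecast of 2.27 Å for C7-C4 proved 0.05 Å too short, which counts as a hit. The computed structure then has N3-C1 measuring 2.26 Å, and the forecast of 2.42 Å for N3-C1 proved 0.16 Å too long. For scale, the path ends with C7-C4 measuring 1.50 Å at the product end of the path and N3-C1 measuring 1.42 Å.

How far the bonding has moved at the saddle point is a matter of electron counts, and by bond order is meant the Wiberg bond order in the IAO basis, by charge the IAO charge, at B3LYP-D3(BJ)/def2-SVP. Between the two molecules, partner A has given up 0.14 e of charge at the transition state, and partner B has taken up 0.14 e of charge at the transition state. The bond order of C7-C4 at the transition state, 0.30, and that of N3-C1, 0.28, are about the same. The older bonds of the ring show a C7-N9 bond order of 1.31 at the transition state, a C4-C1 bond order of 2.56 and an N9-N3 bond order of 2.28. The motion across the saddle point adds a further measure: of the stretching of the two forming bonds in the imaginary mode, C7-C4 makes up 54%. Progress can also be read bond by bond: C7-C4 stands at 29% of its change in bond order at the transition state, and N3-C1 stands at 24% of its change in bond order. The structure has a synchronicity of 0.91 at the transition state, and the two forming bonds have made 27% of their change in bond order on average at the transition state. The blind forecast that the transition state would be central does not hold: the transition state is early.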